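In `C[C:1](=[CH2:2])[C:3](c1c(F)c(F)c(F)c(F)c1F)=[N+:6]=[N-:5]>>C[C:1]1=[C:3](c2c(F)c(F)c(F)c(F)c2F)[N:6]=[N:5][CH2:2]1`, which bonds have to be made and broken: is C2-N5 the new one, and what becomes of C2-C1 and C1-C3?

The step drawn here, read from left to right, is a 1,5-electrocyclisation of a vinyldiazo compound to a 3H-pyrazole.

Yes, C2-N5 is the new bond, and it is the one bond that forms; no bond breaks outright as drawn. C2-C1 drops to a single bond, and C1-C3 rises to a double bond.

Take the left side atom by atom. It is an open chain that runs C2, C1, C3, N6, N5, with C2 and N5 at its two ends, so C2-N5 closes a ring. C2 is a methylene end with two hydrogens, and C1 carries a methyl group. C3 carries a phenyl ring with a fluorine atom on each of its five free ring carbons, and it is joined to the diazo unit. In that unit N6 bears a formal positive charge and N5 a formal negative charge. N5 has no hydrogen and no other group on it.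

The right side is a neutral molecule with a ring of five atoms, and both formal charges are gone. C3 has a single bond to N6, and N6 and N5 are joined by a double bond. C2 is the one ring atom with hydrogens, and it stands between N5 and C1.

The two levels differ in how the energy is computed, not in the structures: the geometries are those of B3LYP-D3(BJ)/def2-SVP; each reaction energy is taken between the reactant and the product, each at its lowest located minimum; electronic energies in the gas phase are used throughout. This step's reaction energy is -12.9 kcal/mol at M06-2X/def2-TZVP and -16.5 kcal/mol at ωB97M-V/def2-TZVP; the shift is -3.6 kcal/mol. Among the 97 steps counted for this class, shifts run from -4.5 kcal/mol to -3.5 kcal/mol in eight cases of ten, with a median of -3.8 kcal/mol; among those counted, this step lies inside that span. Given a further step of the class, take 3.8 kcal/mol off the value at M06-2X/def2-TZVP, and the result estimates that step's reaction energy at ωB97M-V/def2-TZVP, allowing 0.7 kcal/mol, as far as that span reaches from the median; what the margin covers is the shift's spread among the counted steps, not the error of either level. On this step: -12.9 kcal/mol less 3.8 kcal/mol gives -16.7 kcal/mol; the value computed at ωB97M-V/def2-TZVP is -16.5 kcal/mol; the difference, 0.2 kcal/mol, is inside the margin.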